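Let us put on the board what the forecaster could see, and what not. It had the two structures, the reactant `[H]/[N:1]=[CH:4]/CN[CH:8](C)[NH2:6]` and the product `[H]/[N:6]=[C:8](\C)NC[CH2:4][NH2:1]`, the list of bonds that change, and the method. It had no length, no bond order and no energy from the calculation.

What anyone can read off the drawing is this. In the reactant H8 sits on C8, which also carries a methyl group and two nitrogens, and H6 sits on N6. In the product the former H8 is on C4 and the former H6 is on N1. Between the two pictures C8-H8 breaks and C4-H8 forms, N6-H6 breaks and N1-H6 forms. C8-N6 rises to a double bond, and C4-N1 drops to a single bond. The reacting atoms form a ring of six at the saddle point.

Now the reasoning. The forecaster pictured H8 as a hydride and H6 as a proton, and it reasoned that the two transfers would reinforce each other. It expected a product stabilised by delocalisation, and it argued that this should pull the transition state toward the reactant side. Against that, the forecaster judged a hydrogen transfer from carbon to carbon to be demanding, since it thought the carbon-hydrogen bond strong and directional, and from this it guessed its barrier. The forecaster expected C8-H8 to be stretched at the transition state. It expected N1-H6 to be still longer there than a normal bond between nitrogen and hydrogen. Weighing both pulls, one would expect a central transition state, and that was the forecaster's guess.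

Next, what stands behind the numbers we are about to write down.

The energies are electronic energies at B3LYP-D3/TZVP in the gas phase, each side as the set optimised it: the energies and the saddle point come from the RGD1 data set, which assigned the saddle point to this reaction with a trained classifier and reports no path followed from it at a DFT level. Ours are the bond orders (Wiberg, IAO basis) and the IAO charges, at B3LYP-D3(BJ)/def2-SVP on the set's geometries.

We look at the geometry of the six-membered ring, where the calculation gives C4-H8 at 1.29 Å and N1-H6 at 1.74 Å and C8-H8 at 1.60 Å and N6-H6 at 1.07 Å at the transition state. For the hydrogen between the carbons we write up two shares: C8-H8 has made 68% of its change in bond order, and C4-H8 has made 63% of its change in bond order. For the hydrogen between the nitrogens: N6-H6 has made 20% of its change in bond order, and N1-H6 has made 18% of its change in bond order. Setting the two breaking bonds side by side, the bond order of C8-H8 at the transition state, 0.30, is smaller than that of N6-H6, 0.73. Averaged over the ring, the four forming and breaking bonds have made 42% of their change in bond order on average at the transition state, and the calculation gives a synchronicity of 0.63 at the transition state.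

Then the energies. For the forward direction the calculation gives a barrier above the reactant that comes to 45.5 kcal/mol. Between the two sides it gives a -14.7 kcal/mol reaction energy. For the way back it gives a reverse barrier above the product that comes to 60.1 kcal/mol.

Now we go through the items one at a time. On the breaking bond at carbon: the blind forecast of 1.38 Å for C8-H8 at the transition state is 0.22 Å shorter than the calculated value. On the forming bond at nitrogen: the forecast of 1.30 Å for N1-H6 is 0.44 Å shorter than the calculated value. On the position of the saddle point: the blind forecast that the transition state would be central holds: the saddle point is central. On the height: the blind forecast of 31.0 kcal/mol for the barrier lies 14.5 kcal/mol under the calculated value.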